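The bonds to be made and broken are read from the labelled reaction: `CC[C:7](=[O:2])[CH:5]=[C:6]=[O:3].CO[C:9]#[CH:8]>>CC[c:7]1[o:2][cH:8][c:9](OC)[c:6](=[O:3])[cH:5]1`. As drawn, from left to right, this step is a [4+2] cycloaddition of an alpha-oxoketene with an alkyne to a 4H-pyran-4-one. Two bonds form, O2-C8 and C6-C9, and none breaks. In the alpha-oxoketene `CC[C:7](=[O:2])[CH:5]=[C:6]=[O:3]`, C6 is the central carbon of the ketene unit, double-bonded to both C5 and O3. C5 carries one hydrogen and is joined by a single bond to C7, the ketone carbon, which holds O2 and an ethyl group. The alkyne `[CH:8]#[C:9]OC` is methoxyacetylene: C9 bears the methoxy group and C8 bears one hydrogen. The product is `CC[c:7]1[cH:5][c:6](=[O:3])[c:9](OC)[cH:8][o:2]1`, whose ring has six atoms: O2, C7, C5, C6, C9 and C8. In that ring, C7 keeps the ethyl group, C9 the methoxy group, and C6 is the carbonyl carbon, next to C9. Written with localised bonds, O2-C7 drops to a single bond, C5-C6 drops to a single bond, and C7-C5 rises to a double bond. The triple bond C8-C9 of the alkyne becomes a double bond of the ring. One level serves throughout, B3LYP-D3(BJ)/def2-SVP, and the energies are electronic; as its zero a barrier has the separated molecules; the structures are the gas-phase ones throughout, and a solvent model is laid on them in single-point calculations. In the gas phase this step's barrier is 17.8 kcal/mol; in a conductor-like polarizable continuum model of toluene it is 19.4 kcal/mol, a shift of +1.6 kcal/mol with the change of medium. Among the steps counted for the class, 277 in all, the same change of medium shifts the barrier by +1.4 kcal/mol in the median, and by +0.8 kcal/mol to +1.8 kcal/mol in eight of ten; this step is one of the counted; it lies within that span. As for a further step of this class, add 1.4 kcal/mol to its barrier in the gas phase to estimate the one in the conductor-like model of toluene, plus or minus 0.6 kcal/mol, the span's greatest distance from the median; the margin tells how well the one medium's barrier can stand in for the other's, nothing on the continuum model's accuracy. This step's barrier by the rule is 17.8 kcal/mol plus 1.4 kcal/mol, which is 19.2 kcal/mol; computed in the conductor-like model of toluene, the barrier is 19.4 kcal/mol, and that leaves 0.2 kcal/mol, inside the margin; had nothing been added, 1.6 kcal/mol would lie between the two. B3LYP-D3(BJ)/def2-SVP puts this step's gas-phase barrier too low: on the same geometries ωB97M-V/def2-TZVP gives 26.3 kcal/mol.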